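On the left of `C/[N:8]=[CH:4]/[C:5](C1CCC1)=[C:3](/C)[CH3:9]>>C[NH:8]/[CH:4]=[C:5](/C1CCC1)[C:3](C)=[CH2:9]`, N8 bears a methyl group and is double-bonded to C4, which carries one hydrogen; next to C4 stands C5, which bears a cyclobutyl group; next to C5 stands C3, which bears a methyl group and C9, the carbon of a further methyl group, to which H9 is bonded. The step drawn here, read from left to right, is a [1,5] sigmatropic shift of hydrogen from a methyl group, cis to the imine carbon and facing the lone pair of nitrogen, to the nitrogen of a 1-azadiene, giving a dienamine.

The reactant `C/N=C/C(=C(C)C)C1CCC1` is an imine joined at C4 to a tetrasubstituted alkene. The atoms N8, C4, C5, C3 and C9 form an unbranched run of five, with double bonds at C4-N8 and C3-C5. N8 has no hydrogen in this structure, and C9 has three. The product `[CH2:9]=[C:3](C)/[C:5](=[CH:4]\[NH:8]C)C1CCC1` is an amine in which N8 carries the methyl group, the former H9 and C4, and two carbon-carbon double bonds lie along the same run of atoms, the outer one ending in a methylene group at C9. H9-C9 is lost and H9-N8 forms, H9 passing from C9 to N8. C4-N8 drops to a single bond and C5-C4 rises to a double bond; C3-C5 drops to a single bond and C9-C3 rises to a double bond.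

All energies are electronic energies in the gas phase; by reaction energy is meant the difference between the reactant and the product, each at its lowest located minimum; only the level of the energy changes: the geometries are those of B3LYP-D3(BJ)/def2-SVP. For this step the calculation gives a reaction energy of 0.0 kcal/mol at M06-2X/def2-TZVP and of 1.4 kcal/mol at ωB97M-V/def2-TZVP, a shift of +1.4 kcal/mol. Within the class, over 71 counted steps, the shift has a median of +1.1 kcal/mol, eight of ten from +0.7 kcal/mol to +1.4 kcal/mol; this step is among those counted and lies at the upper end of that span. On a further step of the class, its reaction energy at M06-2X/def2-TZVP plus 1.1 kcal/mol stands for the one at ωB97M-V/def2-TZVP, allowing 0.4 kcal/mol (how far the span above reaches from its median); the margin is on the shift between the two levels alone, not on how accurate either level is. Worked on this step, 0.0 kcal/mol plus 1.1 kcal/mol makes 1.1 kcal/mol; the value computed at ωB97M-V/def2-TZVP is 1.4 kcal/mol; the difference, 0.3 kcal/mol, is inside the margin.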